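`CCO[C:2]1=[CH:1][CH:6]=[CH:4][C:9](C)(C)[S:8]1>>CCO[C:2](/[CH:1]=[CH:6]\[CH:4]=[C:9](C)C)=[S:8]`

`C[C:9]1(C)[CH:4]=[CH:6][CH:1]=[C:2](F)[S:8]1>>C[C:9](C)=[CH:4]/[CH:6]=[CH:1]\[C:2](F)=[S:8]`

The two reactions shown share their class: either one, taken from left to right as drawn, is a six-electron ring opening of a 2H-thiopyran, in which the bond from sulfur to the saturated ring carbon breaks, to an open-chain thiocarbonyl compound with a cis middle double bond.

The single change between the two left-hand structures is the group on C2: an ethoxy group, bound through its oxygen, in the ethoxy member, and a fluorine atom in the fluoro member. The left-hand side of each reaction is a six-membered ring of one sulfur and five carbon atoms. The right-hand side of each is an open chain with S8 at one end, as the thiocarbonyl sulfur on C2, and C9 at the other. In both members, the single bond S8-C9 breaks and is absent from the right-hand side. S8-C2 rises to a double bond, C1-C6 rises to a double bond, and C4-C9 rises to a double bond. C1-C2 drops to a single bond, and C4-C6 drops to a single bond. The changed group stands on C2 on both sides, directly on an atom whose bonds change. In the ring, C2 bears it between S8 and C1; in the chain, C2 bears it beside the double bond to S8 and the single bond to C1. C2 is also next to S8, one end of the broken bond, while C9, the other end, lies one atom beyond S8.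

One definition serves both members: right-hand side less left-hand side, taken between the reactant and the product, each at its lowest located minimum; reactants and products keep the structures optimised at B3LYP-D3(BJ)/def2-SVP, at whichever level their energy is computed; two reaction energies within 1.0 kcal/mol of each other are too close to call; otherwise the more negative one is named as the lower; the reaction energies compared are electronic ones, for the gas phase.

The ethoxy member has a reaction energy of -5.0 kcal/mol at B3LYP/def2-SVP, the fluoro member one of -2.0 kcal/mol; the two differ by 3.0 kcal/mol, with the ethoxy member the lower.

At B3LYP-D3(BJ)/def2-SVP, -1.3 kcal/mol is computed as the reaction energy of the ethoxy member, 2.5 kcal/mol as that of the fluoro member: the ethoxy member is lower in reaction energy by 3.8 kcal/mol.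

Subtracting the ethoxy member's reaction energy from the fluoro member's gives the energy of a formal exchange: the fluoro member's reaction forwards, the ethoxy member's backwards.

On going from B3LYP/def2-SVP to B3LYP-D3(BJ)/def2-SVP the reaction energy of the ethoxy member shifts by +3.7 kcal/mol, the one of the fluoro member by +4.5 kcal/mol: the difference goes from +3.0 kcal/mol to +3.8 kcal/mol, a change of 0.8 kcal/mol.

For this class the count runs over 263 pairs, which draw on 242 reactions: one reaction energy shifts by 3.0 kcal/mol and a pair's difference by 0.3 kcal/mol (median sizes); in eight pairs out of ten the difference changes by 1.5 kcal/mol at most; of 220 pairs with a lower member at B3LYP/def2-SVP, that member is still the lower at B3LYP-D3(BJ)/def2-SVP in 215, the other one in none, and the call is too close in 5; this pair was itself counted.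

For one more pair from the class, the difference at B3LYP/def2-SVP serves as the estimate at B3LYP-D3(BJ)/def2-SVP, to within 1.5 kcal/mol eight times out of ten; the lower member stays the lower in 215 of 220 pairs that can be ranked; for a single reaction energy the median shift is 3.0 kcal/mol, two times the difference's 0.3 kcal/mol or more; the accuracy of either level is not what these counts test.

In this pair the difference changes by 0.8 kcal/mol, within the rule's 1.5 kcal/mol; the ranking is the same both times: the ethoxy member lies lower at B3LYP/def2-SVP and at B3LYP-D3(BJ)/def2-SVP.

How often such an estimate holds was counted on some computed cases of the class; for further cases it may hold less often.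

B3LYP-D3(BJ)/def2-SVP puts the reaction energies too low: on the same geometries ωB97M-V/def2-TZVP gives +5.5 kcal/mol for the ethoxy member and +9.4 kcal/mol for the fluoro member. In electronic energy the step for the ethoxy member is therefore uphill, not downhill.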